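I start with what is drawn. The diene is `C=C/C=C\Cl`, with labels `Cl/[CH:1]=[CH:5]\[CH:4]=[CH2:3]`. It has four carbons in a row: C1, C5, C4, C3. C1 bears the chlorine. C3 is a plain methylene end. The other molecule is `O=C1C=CC(=O)C(Br)=C1`, with labels `O=C1C=C(Br)C(=O)[CH:8]=[CH:7]1`. It is a six-membered ring with two carbonyl groups and two carbon-carbon double bonds. One double bond carries the bromine. The other one, C8-C7, carries only hydrogens, and each of its carbons sits next to a carbonyl carbon. That unsubstituted double bond is the one that reacts.

Now the bonds. C3-C8 forms. C1-C7 forms. That closes a new six-membered carbon ring onto the old one, and the product is `O=C1C=C(Br)C(=O)[C@@H:8]2[CH2:3][CH:4]=[CH:5][C@H:1](Cl)[C@H:7]12`. Inside the diene, C3-C4 drops to a single bond, and so does C5-C1. C4-C5 rises to a double bond. C8-C7 drops to a single bond. The chlorine stays on C1, which now sits beside the ring-fusion carbon C7. At the saddle point the reacting atoms form a ring of six atoms, and the arrangement is exo.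

The saddle point and the minima on both sides were optimised at B3LYP-D3(BJ)/def2-SVP. Every other level is a single point on those structures. I need a convention before I name any energy: unless something else is named, an energy here is an electronic energy at B3LYP-D3(BJ)/def2-SVP in the gas phase, and a barrier is counted from the separated molecules.

How high is the barrier at the geometry's own level? What does each other level give for it? What does each give for the reaction energy?

I take the barrier and go level by level. For the optimisation level the result is a 14.5 kcal/mol barrier in electronic energy above the separated molecules at B3LYP-D3(BJ)/def2-SVP in the gas phase. Next stands a 21.7 kcal/mol barrier in electronic energy above the separated molecules at M06-2X/def2-TZVP//B3LYP-D3(BJ)/def2-SVP in the gas phase. Then I have a 16.7 kcal/mol barrier in electronic energy above the separated molecules at PBE0-D3(BJ)/def2-TZVP//B3LYP-D3(BJ)/def2-SVP in the gas phase. The fourth entry is a 20.1 kcal/mol barrier in electronic energy above the separated molecules at ωB97X-D/def2-SVP//B3LYP-D3(BJ)/def2-SVP in the gas phase.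

Now the reaction energies, in the same order. The calculation finds a reaction energy of -43.3 kcal/mol in electronic energy between the separate, relaxed molecules of the two sides at B3LYP-D3(BJ)/def2-SVP in the gas phase. Next there is a reaction energy of -40.6 kcal/mol in electronic energy between the separate, relaxed molecules of the two sides at M06-2X/def2-TZVP//B3LYP-D3(BJ)/def2-SVP in the gas phase. After that I note a reaction energy of -45.0 kcal/mol in electronic energy between the separate, relaxed molecules of the two sides at PBE0-D3(BJ)/def2-TZVP//B3LYP-D3(BJ)/def2-SVP in the gas phase. The fourth is a reaction energy of -50.4 kcal/mol in electronic energy between the separate, relaxed molecules of the two sides at ωB97X-D/def2-SVP//B3LYP-D3(BJ)/def2-SVP in the gas phase.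

Only now the shifts of the barrier against the geometry's own level. In electronic energy in the gas phase, the change from B3LYP-D3(BJ)/def2-SVP to M06-2X/def2-TZVP//B3LYP-D3(BJ)/def2-SVP raises the barrier, counted from the separated molecules, by 7.2 kcal/mol. In electronic energy in the gas phase, the change from B3LYP-D3(BJ)/def2-SVP to PBE0-D3(BJ)/def2-TZVP//B3LYP-D3(BJ)/def2-SVP raises the barrier, counted from the separated molecules, by 2.2 kcal/mol. In electronic energy in the gas phase, the change from B3LYP-D3(BJ)/def2-SVP to ωB97X-D/def2-SVP//B3LYP-D3(BJ)/def2-SVP raises the barrier, counted from the separated molecules, by 5.7 kcal/mol.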